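`CC(C)(C)[C:5]1=[CH:9][C@:8]2(F)[C:2](=O)[O:7][C@H:6]1[CH:4]=[CH:3]2`

Trust nothing that the drawing does not show. C8 carries the fluorine and is bonded to the carbonyl carbon C2. C2 also holds O7, and O7 is bonded to C6, which carries one hydrogen. C5, next to C6, carries the tert-butyl group. C5 has a double bond to C9, and C9 is bonded to C8. A second double bond joins C3 and C4, which link C8 to C6.

The step as drawn is `CC(C)(C)[C:5]1=[CH:9][C@:8]2(F)[C:2](=O)[O:7][C@H:6]1[CH:4]=[CH:3]2>>O=[C:2]=[O:7].CC(C)(C)[c:5]1[cH:6][cH:4][cH:3][c:8](F)[cH:9]1`. Which bonds must break? C8-C2 and C6-O7: C2 and O7 leave as carbon dioxide, and the six carbons C3, C4, C5, C6, C8 and C9 remain as a benzene ring.

The step drawn here, read from left to right, is a retro-Diels-Alder loss of carbon dioxide from the bicyclic adduct of a 2-pyrone and an alkyne.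

From these structures the forecaster reasoned that the new benzene ring would exert a strong pull on the step. That pull should be felt already at the transition state, with the ring flattening and the two bridge bonds lengthening. The forecaster expected a single saddle on a path in one stage. The barrier should lie below what a fragmentation without such a payoff would need. The forecaster judged that C2 would be eager to become linear carbon dioxide, and that fluorine on C8 would tolerate negative character there. The forecaster mistakenly took a positive charge on C6 to be only allylic, when it would be doubly allylic, and thought C6-O7 the stiffer bond as well. From this the forecaster expected C8-C2 to lengthen first and C6-O7 to lag. The forecaster concluded that so strongly exothermic a fragmentation should reach its transition state early.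

Now the test of all that. The level is B3LYP-D3(BJ)/def2-SVP in the gas phase and the energies are given in electronic energy, unless something else is named; a barrier is counted from the minimum at the reactant end of the path. The bond orders are of Wiberg's kind, in the IAO basis and the charges are IAO charges.

Where does the transition state stand? The transition state lies at 35% of the stretch of the path in which the bonds change. On the question of position, the blind forecast that the transition state would be early holds: the two breaking bonds have made 39% of their change in bond order at the transition state, on average: by that measure (under 40% early, over 60% late) it is early; where it lies on the way, in per cent of the stretch, is another measure.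

And how high is it? The calculation gives a 19.3 kcal/mol barrier in electronic energy above the minimum at the reactant end of the path at ωB97M-V/def2-TZVP//B3LYP-D3(BJ)/def2-SVP in the gas phase. Beside it stands a 14.2 kcal/mol barrier in electronic energy above the minimum at the reactant end of the path at B3LYP-D3(BJ)/def2-SVP in the gas phase. The blind forecast of 27.0 kcal/mol for the barrier in electronic energy above the minimum at the reactant end of the path at B3LYP-D3(BJ)/def2-SVP in the gas phase lies 12.8 kcal/mol over the calculated value.

Do C8-C2 and C6-O7 change together, or one after the other? C8-C2 is half changed at 49% of the stretch of the path in which the bonds change, and C6-O7 is half changed at 36% of that stretch. At the transition state, C6-O7 is further along than C8-C2. For the sequence, the blind forecast that C8-C2 would change before C6-O7 along the path has the numbers leaning against it: they put C6-O7 ahead, though not by enough on every measure for a firm call.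

Is there any halt on the way, any resting place between C8-C2 and C6-O7 giving way? The forecast that the path would run in one stage holds: the path runs in one stage.

Where do C8-C2 and C6-O7 stand on the far side of the saddle? At 49% of the stretch of the path in which the bonds change the electronic energy at B3LYP-D3(BJ)/def2-SVP in the gas phase is 10.6 kcal/mol above the minimum at the reactant end of the path, with C8-C2 at 1.90 Å (bond order 0.43), C6-O7 at 2.02 Å (0.27).

Does anything remain of C8-C2 and C6-O7 further along? At 95% of that stretch the energy is -23.6 kcal/mol, with C8-C2 at 2.34 Å (bond order 0.08), C6-O7 at 2.33 Å (0.03).

At 95% of that stretch the path is not yet at its end: the energy there lies 30.0 kcal/mol above the minimum at the product end of the path. The step as a whole carries a reaction energy of -53.6 kcal/mol in electronic energy between the minima at the two ends of the path at B3LYP-D3(BJ)/def2-SVP in the gas phase.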